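`C[C@@H:1]1[CH:4]=[C:6](Br)[CH2:5][C:3](=O)[O:7]1`

Reading the drawing first: a methyl group sits on C1, a bromine on C6 and a carbonyl oxygen on C3, while C5 is a ring methylene and O7 the ring oxygen. The left side is `C[C@@H:1]1[CH:4]=[C:6](Br)[CH2:5][C:3](=O)[O:7]1`; the right side is `C/[CH:1]=[CH:4]\[C:6](Br)=[CH2:5]` plus `O=[C:3]=[O:7]`.

As drawn, from left to right, this step is a retro-hetero-Diels-Alder loss of carbon dioxide from a 3,6-dihydro-2-pyranone to a diene.

The reactant is one six-membered ring with a stereocentre. The products are an open-chain bromodiene and carbon dioxide. Two bonds break, C5-C3 and C1-O7, and no bond joins two atoms that were unconnected on the left. C3 leaves the ring with O7 and its carbonyl oxygen, and O7-C3 rises to a double bond. In the carbon chain, C5-C6 rises to a double bond, C4-C1 rises to a double bond, and C6-C4 drops to a single bond. C5 ends as the terminal methylene of the diene. C1 is no longer a stereocentre, and as drawn its methyl group stands cis to C6 across the new C4-C1 double bond.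

Throughout this class one molecule becomes two; the geometries, the harmonic frequencies and the energies all come from one level, B3LYP-D3(BJ)/def2-SVP in the gas phase; for both reaction energies the reactant side's energy is taken off the product side's: a difference between the separate, relaxed molecules of the two sides; 298.15 K, every species an ideal gas at 1 atm. In electronic energy the reaction energy is 5.7 kcal/mol, in free energy -8.7 kcal/mol: this step's correction comes to -14.4 kcal/mol. One molecule ends as two, so vibration has turned into free motion: the entropy term alone comes to -11.9 kcal/mol; beside the entropy term stands -2.5 kcal/mol of zero-point energy and thermal enthalpy. Across all classes, over 8,144 computed steps in which one molecule becomes two (none larger than 24 non-hydrogen atoms), the median of the corrections is -15.1 kcal/mol and four in five fall between -17.1 kcal/mol and -13.3 kcal/mol; so a step of no known class is estimated by its electronic reaction energy less 15.1 kcal/mol, with 2.0 kcal/mol as the margin. The margin is too narrow for some kinds of splitting, though, which take off about 18 kcal/mol. The 492 steps counted for this class have their median correction at -14.5 kcal/mol, and four in five of the corrections lie between -15.2 kcal/mol and -13.7 kcal/mol; this step's own correction lies inside that range. The reaction energy in free energy of a further step of this class is estimated by its electronic reaction energy less 14.5 kcal/mol, the margin being 0.8 kcal/mol, that range's farthest reach from its median; neither margin says how accurate a reaction energy is at this level: each measures the spread of the correction. For this step the count of molecules alone leads to -9.4 kcal/mol, the calculation to -8.7 kcal/mol: a gap of 0.7 kcal/mol, inside the count's margin of 2.0 kcal/mol. By the class's median, 5.7 kcal/mol less 14.5 kcal/mol, the estimate for this step is -8.8 kcal/mol: a gap of 0.1 kcal/mol to the computed -8.7 kcal/mol, inside the class's margin of 0.8 kcal/mol; here the class's rule comes nearer.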